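`C[C:5](=[CH2:6])[CH-:2][N+:9]#[C:1]c1ccccc1F`

An ortho-fluorophenyl group sits on C1 and a methyl group on C5 in the step as drawn, `C[C:5](=[CH2:6])[CH-:2][N+:9]#[C:1]c1ccccc1F>>C[C:5]1=[CH:2][N:9]=[C:1](c2ccccc2F)[CH2:6]1`. The step drawn here, read from left to right, is a 1,5-electrocyclisation of a C-vinyl nitrile ylide. The reactant, `[CH2:6]=[C:5](C)[CH-:2][N+:9]#[C:1]c1ccccc1F`, is an open chain of five atoms running C1, N9, C2, C5, C6. C1 is joined to N9 by a triple bond, and N9 carries a formal positive charge. Its neighbour C2 bears one hydrogen and a formal negative charge. C5 is bonded to C2 and carries a double bond to C6, a methylene end. The one new bond, C1-C6, forms between the carbon bearing the aryl group and that methylene end. In the same step C5-C6 drops to a single bond, C2-C5 rises to a double bond, and C1-N9, triple in the reactant, is double in the product. The product, `C[C:5]1=[CH:2][N:9]=[C:1](c2ccccc2F)[CH2:6]1`, is a neutral five-membered ring in which C1 bears the aryl group and C6 two hydrogens. In this class one molecule passes through the saddle point; level, geometries and harmonic frequencies: B3LYP-D3(BJ)/def2-SVP, gas phase; both barriers count from the reactant at its lowest located minimum. Zero-point energy is what a molecule's vibrations keep at absolute zero; a barrier takes in its change from starting point to saddle point. For this step the calculation gives 14.2 kcal/mol in electronic energy and 13.6 kcal/mol with zero-point energy: its correction is -0.6 kcal/mol. Among 145 steps of this class the correction runs from -0.6 kcal/mol to -0.2 kcal/mol in four cases of five, with -0.4 kcal/mol as its median; the step told here lies at the lower end of that range. Expect a further step's barrier with zero-point energy to be its electronic barrier less 0.4 kcal/mol, with a margin of 0.2 kcal/mol, as in at least four of five counted steps of the class. What the median correction gives here, 13.8 kcal/mol, misses the computed 13.6 kcal/mol by 0.2 kcal/mol: inside the margin.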